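Three of the four ring carbons here carry an oxygen group on a single bond, and the fourth is a ketone carbon: `CCO[C@@H:4]1[C:9](=O)[C:6](OC)=[C:2]1OC>>CCO/[CH:4]=[C:2](\OC)[C:6](OC)=[C:9]=O`. As drawn, from left to right, this step is an electrocyclic ring opening of a cyclobutenone to a vinylketene. The reactant is a four-membered ring. C4 carries the ethoxy group and one hydrogen and is drawn as a stereocentre. C9 is the ketone carbon, bonded to C4 and C6. C6 and C2 share the ring double bond, and each of them carries a methoxy group. C9-C4 breaks, which opens the ring into a chain. C9-C6 rises to a double bond, and C9 ends as the ketene carbon, with double bonds to C6 and to its oxygen. C6-C2 drops to a single bond. C2-C4 rises to a double bond, and C4 is now an alkene carbon with its ethoxy group and its hydrogen. That alkene is drawn with the ethoxy group on C4 and the methoxy group on C2 on the same side. The geometries are those optimised in the gas phase, and a solvent model enters by single-point energies on them; each barrier stands above the reactant at its lowest located minimum; one level serves throughout, B3LYP-D3(BJ)/def2-SVP, and the energies are electronic. The barrier of this step is 24.2 kcal/mol in the gas phase, 25.1 kcal/mol in a conductor-like polarizable continuum model of acetonitrile, and the shift is +0.9 kcal/mol. Among the steps counted for the class, 919 in all, the median of the shifts is +1.4 kcal/mol, and +0.4 kcal/mol to +2.1 kcal/mol is the span of eight in ten; this step is one of the counted; it lies within that span. Turning to a further step of this class, its barrier in the gas phase plus 1.4 kcal/mol stands for the one in the conductor-like model of acetonitrile, plus or minus 1.0 kcal/mol, the farthest that the span runs from its median; the margin speaks of the shift alone and leaves open whether the continuum model is right; with 1.0 kcal/mol of margin on 1.4 kcal/mol, eight cases of ten share the sign of the shift, while its size runs from +0.4 kcal/mol to +2.1 kcal/mol. For the step at hand, 24.2 kcal/mol plus 1.4 kcal/mol gives 25.6 kcal/mol, beside 25.1 kcal/mol computed in the conductor-like model of acetonitrile, so that 0.5 kcal/mol lies between the two, inside the margin; without the 1.4 kcal/mol of the rule the gap is 0.9 kcal/mol.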